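Two bonds have to be made in `C=CC[N:8]=[N+:7]=[N-:3].C[C:1](C)=[CH:4][N+](=O)[O-]>>C=CC[N:8]1[N:7]=[N:3][C@H:4]([N+](=O)[O-])[C:1]1(C)C`: N8-C1 and N3-C4. No bond is drawn as breaking outright, and C1-C4 and N7-N8 each drop to a single bond. As drawn, from left to right, this step is a 1,3-dipolar cycloaddition of an azide to an alkene.

What can you read off the structures? N8 carries the allyl group, C1 carries two methyl groups and C4 carries the nitro group. In the product, N8, N7, N3, C4 and C1 make up a five-membered ring.

Now, where do the geometries come from? The saddle point and the minima on both sides were optimised at B3LYP-D3(BJ)/def2-SVP, in gas phase. Every other level you meet today is a single point on those geometries. Two questions are open. How high is the barrier? And how far does that number differ from level to level? Ask the same things each time: what is the barrier, what is the reaction energy, and what is the shift against the geometry's own level?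

Unless something else is named, an energy here is an electronic energy at B3LYP-D3(BJ)/def2-SVP in the gas phase and a barrier is counted from the separated molecules. Start with the level of the geometry itself. The climb to the saddle point comes out as a 10.9 kcal/mol barrier at B3LYP-D3(BJ)/def2-SVP in the gas phase, in electronic energy, above the separated molecules. For the step as a whole, you get a -27.2 kcal/mol reaction energy at B3LYP-D3(BJ)/def2-SVP in the gas phase, in electronic energy, between the separate, relaxed molecules of the two sides.

Now keep the basis set and change the functional. What do the two other levels on that basis set say? One answer is a 10.7 kcal/mol barrier at PBE0-D3(BJ)/def2-SVP//B3LYP-D3(BJ)/def2-SVP in the gas phase, in electronic energy, above the separated molecules, beside a -34.7 kcal/mol reaction energy at PBE0-D3(BJ)/def2-SVP//B3LYP-D3(BJ)/def2-SVP in the gas phase, in electronic energy, between the separate, relaxed molecules of the two sides. Going from B3LYP-D3(BJ)/def2-SVP to PBE0-D3(BJ)/def2-SVP//B3LYP-D3(BJ)/def2-SVP, in electronic energy in the gas phase, moves the barrier, counted from the separated molecules, by 0.2 kcal/mol: the two values count as about the same. The other answer is a 14.4 kcal/mol barrier at ωB97X-D/def2-SVP//B3LYP-D3(BJ)/def2-SVP in the gas phase, in electronic energy, above the separated molecules, beside a -34.7 kcal/mol reaction energy at ωB97X-D/def2-SVP//B3LYP-D3(BJ)/def2-SVP in the gas phase, in electronic energy, between the separate, relaxed molecules of the two sides. Going from B3LYP-D3(BJ)/def2-SVP to ωB97X-D/def2-SVP//B3LYP-D3(BJ)/def2-SVP, in electronic energy in the gas phase, raises the barrier, counted from the separated molecules, by 3.5 kcal/mol.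

What about other basis sets? Leave the first one behind and take the level without a dispersion term in its name. Here you meet a 21.3 kcal/mol barrier at B3LYP/6-31G(d)//B3LYP-D3(BJ)/def2-SVP in the gas phase, in electronic energy, above the separated molecules, and for the step as a whole a -16.6 kcal/mol reaction energy at B3LYP/6-31G(d)//B3LYP-D3(BJ)/def2-SVP in the gas phase, in electronic energy, between the separate, relaxed molecules of the two sides. Going from B3LYP-D3(BJ)/def2-SVP to B3LYP/6-31G(d)//B3LYP-D3(BJ)/def2-SVP, in electronic energy in the gas phase, raises the barrier, counted from the separated molecules, by 10.4 kcal/mol.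

Last come two levels that share one functional, taken one basis set after the other. The first brings a 14.5 kcal/mol barrier at M06-2X/6-31G(d)//B3LYP-D3(BJ)/def2-SVP in the gas phase, in electronic energy, above the separated molecules, with a -33.7 kcal/mol reaction energy at M06-2X/6-31G(d)//B3LYP-D3(BJ)/def2-SVP in the gas phase, in electronic energy, between the separate, relaxed molecules of the two sides. Going from B3LYP-D3(BJ)/def2-SVP to M06-2X/6-31G(d)//B3LYP-D3(BJ)/def2-SVP, in electronic energy in the gas phase, raises the barrier, counted from the separated molecules, by 3.6 kcal/mol. The second brings a 16.0 kcal/mol barrier at M06-2X/6-311+G(d,p)//B3LYP-D3(BJ)/def2-SVP in the gas phase, in electronic energy, above the separated molecules, with a -31.1 kcal/mol reaction energy at M06-2X/6-311+G(d,p)//B3LYP-D3(BJ)/def2-SVP in the gas phase, in electronic energy, between the separate, relaxed molecules of the two sides. Going from B3LYP-D3(BJ)/def2-SVP to M06-2X/6-311+G(d,p)//B3LYP-D3(BJ)/def2-SVP, in electronic energy in the gas phase, raises the barrier, counted from the separated molecules, by 5.1 kcal/mol.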